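In `CC[N+:9](=[CH2:5])[O-:4].CO[C:8]#[CH:2]>>CC[N:9]1[CH2:5][C:8](OC)=[CH:2][O:4]1`, the bonds to be made are C5-C8 and O4-C2; none has to be broken outright, while C5-N9 drops to a single bond. As drawn, from left to right, this step is a 1,3-dipolar cycloaddition of a nitrone to an alkyne. On the left stands the nitrone `CC[N+:9](=[CH2:5])[O-:4]`: N9 carries an ethyl group and the formal positive charge, and it is double-bonded to the methylene end C5 and single-bonded to O4, which carries the formal negative charge. Its partner is the alkyne `CO[C:8]#[CH:2]`, with a methoxy group on C8 and one hydrogen on the terminal carbon C2. On the right stands one molecule, `CC[N:9]1[CH2:5][C:8](OC)=[CH:2][O:4]1`, with a ring of five atoms in the order N9, C5, C8, C2, O4. C8-C2, triple on the left, is double on the right. Both formal charges are gone on the product side. Each reaction energy is taken between the separate, relaxed molecules of the two sides; both levels are run on one set of geometries, from B3LYP-D3(BJ)/def2-SVP; the comparison is of electronic energies in the gas phase. This step's reaction energy is -52.2 kcal/mol at M06-2X/def2-TZVP and -54.6 kcal/mol at ωB97M-V/def2-TZVP; that is a shift of -2.4 kcal/mol. In this class, with 416 steps counted, the median shift is -2.8 kcal/mol and eight of ten fall between -3.7 kcal/mol and -1.9 kcal/mol; among those counted, this step lies inside that span. For a further step in this class, take 2.8 kcal/mol off the value at M06-2X/def2-TZVP, and the result estimates its reaction energy at ωB97M-V/def2-TZVP, with a margin of 0.9 kcal/mol, as far as that span reaches from the median; that margin is on the change of level alone. This step by the rule: -52.2 kcal/mol less 2.8 kcal/mol comes to -55.0 kcal/mol; at ωB97M-V/def2-TZVP the calculation gives -54.6 kcal/mol, a gap of 0.4 kcal/mol, inside the margin.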